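What is the barrier of this step in two kinds of calculation on one set of geometries, where does the step stand among the steps of its class, and what carries over to a next step of that class?

Methoxy, amino and methyl groups sit on or next to the reacting atoms of `C[O:6][CH2:4][C@@:2](C)(N)[CH2:1]N>>C[O:6][C@@:2](C)(N)[CH2:4][CH2:1]N`. A class here gathers steps in which the same bonds change; in this step a carbon-carbon bond forms, a carbon-oxygen bond forms, a carbon-carbon bond breaks and a carbon-oxygen bond breaks; its fellow members are steps that start from one molecule, from two public data sets, recomputed here. Membership goes by the changing bonds and by which of them share an atom, not by what else the molecule bears; the largest member has 10 non-hydrogen atoms.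

The reactant is an open chain with two amino groups and one methoxy group. C2 is a quaternary carbon: it bears a methyl group, an amino group and the two methylene carbons C1 and C4. C1 carries the second amino group, and C4 carries O6, whose other partner is a methyl group. The bond C2-C1 breaks, and the bond C4-O6 breaks. The bond C4-C1 forms, and the bond C2-O6 forms. At the saddle point the reacting atoms C1, C2, C4 and O6 stand in a ring of four atoms. In the product `C[O:6][C@@:2](C)(N)[CH2:4][CH2:1]N`, C2 bears O6, the methyl group, the amino group and C4, so one carbon now carries both an oxygen and a nitrogen; C4 is a methylene between C2 and C1.

Geometries from B3LYP-D3(BJ)/def2-SVP; on them electronic energies in the gas phase, barriers from the minimum at the reactant end of the path. This step's barrier is 90.1 kcal/mol at M06-2X/def2-TZVP and 88.6 kcal/mol at ωB97M-V/def2-TZVP: it moves by -1.5 kcal/mol. Among the 95 steps of its class computed alike the median move is -1.0 kcal/mol; between -2.8 kcal/mol and -0.1 kcal/mol lie eight of ten: this step lies inside that span. The class moves by -1.0 kcal/mol in the median, by less than its allowance; on a single step the median may help or not; what carries over to a next step computed alike is the barrier at M06-2X/def2-TZVP plus the class's median, with an allowance of 1.8 kcal/mol, as an estimate of the barrier at ωB97M-V/def2-TZVP: it held in eight of ten or more of these steps. This step's own barriers, 90.1 kcal/mol at M06-2X/def2-TZVP and 88.6 kcal/mol at ωB97M-V/def2-TZVP, differ by 1.5 kcal/mol; adding the median gives 89.1 kcal/mol and leaves 0.5 kcal/mol: within the allowance. This step is itself among the 95 steps counted.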